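We start with the step as drawn: `C[C:10]([CH3:7])=[C:3](C)[CH-:4][N+:1]#[C:5]C1CC1>>C[C:10](=[CH2:7])/[C:3](C)=[CH:4]\[N:1]=[CH:5]\C1CC1`. Two bonds are at stake: H7-C7, which breaks, and H7-C5, which forms. As drawn, from left to right, this step is a [1,6] shift of hydrogen from a methyl group, cis to the dipole on the far carbon of the vinyl group, to the nitrile carbon of a C-vinyl nitrile ylide, giving a 2-azatriene.

Let us read the rest of the drawing. C7 is the methyl carbon on C10, and C5 is the nitrile carbon that carries the cyclopropyl ring; C4 bears the formal negative charge and N1 the formal positive one. In the same step, C7-C10 rises to a double bond, C10-C3 drops to a single bond, C3-C4 rises to a double bond and N1-C5 drops from a triple to a double bond. The product carries no formal charge.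

So what do we write down as the barrier of this one saddle point? How high is it in the bare electronic energy, where does it stand once we turn to other kinds of energy, and what happens on the same geometries at other levels?

Before any number goes on the board, we fix the convention: unless something else is named, an energy here is an electronic energy at ωB97M-V/def2-TZVP on geometries from B3LYP-D3(BJ)/def2-SVP in the gas phase and a barrier is counted from the reactant at its lowest located minimum. For H7 travelling from C7 to C5, the calculation gives a barrier of 14.2 kcal/mol at ωB97M-V/def2-TZVP//B3LYP-D3(BJ)/def2-SVP in the gas phase, in electronic energy, above the reactant at its lowest located minimum.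

Now we walk through the kinds of energy, one at a time, on the same saddle point. First in line stands a barrier of 12.0 kcal/mol at ωB97M-V/def2-TZVP//B3LYP-D3(BJ)/def2-SVP in the gas phase, in electronic energy with zero-point energy, above the reactant at its lowest located minimum. Next comes a barrier of 11.1 kcal/mol at ωB97M-V/def2-TZVP//B3LYP-D3(BJ)/def2-SVP in the gas phase, in enthalpy, above the reactant at its lowest located minimum. After that we write a barrier of 14.0 kcal/mol at ωB97M-V/def2-TZVP//B3LYP-D3(BJ)/def2-SVP in the gas phase, in free energy (harmonic, 1 atm), above the reactant at its lowest located minimum.

The treatment of low modes after Grimme places each vibration's entropy between that of a harmonic oscillator and that of a free rotor, closer to the rotor the softer the vibration, while zero-point energy and enthalpy stay harmonic. Treated that way, the vibrations give a barrier of 13.3 kcal/mol at ωB97M-V/def2-TZVP//B3LYP-D3(BJ)/def2-SVP in the gas phase, in free energy (low modes after Grimme, 1 atm), above the reactant at its lowest located minimum. We switch the standard state, and the harmonic treatment gives a barrier of 14.0 kcal/mol at ωB97M-V/def2-TZVP//B3LYP-D3(BJ)/def2-SVP in the gas phase, in free energy (harmonic, 1 M), above the reactant at its lowest located minimum. The low-mode treatment gives a barrier of 13.3 kcal/mol at ωB97M-V/def2-TZVP//B3LYP-D3(BJ)/def2-SVP in the gas phase, in free energy (low modes after Grimme, 1 M), above the reactant at its lowest located minimum.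

Now we keep the geometries and swap the method. On the geometries optimised at B3LYP-D3(BJ)/def2-SVP, the saddle point's and those of the minima on both sides, the barrier in electronic energy above the reactant at its lowest located minimum in the gas phase comes to 11.7 kcal/mol at B3LYP-D3(BJ)/def2-SVP, 13.4 kcal/mol at B3LYP/6-31G(d), 13.7 kcal/mol at ωB97X-D/def2-TZVP and 14.2 kcal/mol at ωB97M-V/def2-TZVP. Two of those entries we can hold up against the level that produced the geometries. Set against B3LYP-D3(BJ)/def2-SVP, B3LYP/6-31G(d)//B3LYP-D3(BJ)/def2-SVP raises the barrier, counted from the reactant at its lowest located minimum, by 1.7 kcal/mol; both barriers are in electronic energy in the gas phase. Likewise, set against B3LYP-D3(BJ)/def2-SVP, ωB97X-D/def2-TZVP//B3LYP-D3(BJ)/def2-SVP raises the barrier, counted from the reactant at its lowest located minimum, by 2.0 kcal/mol; both barriers are in electronic energy in the gas phase.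

Where does the step lead? The step ends with a -25.6 kcal/mol reaction energy at ωB97M-V/def2-TZVP//B3LYP-D3(BJ)/def2-SVP in the gas phase, in electronic energy, between the minima at the two ends of the path. It also carries a -20.0 kcal/mol reaction energy at B3LYP-D3(BJ)/def2-SVP in the gas phase, in electronic energy, between the minima at the two ends of the path.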